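Let me begin with what is drawn: `CO[CH2:2][C:3][N:9](C)C>>CO/[CH:2]=[CH:3]\[N:9](C)C`. C2 carries the methoxy group, H2 and one further hydrogen. C3, next door, carries the dimethylamino group through N9, and on the left it bears no hydrogen at all. On the right, C3 bears the former H2. As drawn, from left to right, this step is a 1,2-shift of hydrogen in a singlet carbene. Reading the two sides, I get one bond that forms, H2-C3, and one that breaks, H2-C2. C2-C3 gains double-bond character. The methoxy oxygen stays on C2, and N9 stays on C3. Those are the drawn facts, and I fix them now.

Next, the open questions. How long are the two bonds to H2 at the saddle point? How far has each one come there? Where does the saddle point lie between the two ends? What happens to C3-N9, a bond drawn single on both sides? How high is the climb, and where does the step end?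

I take the lengths. On the left, H2 is bound to C2, and the calculation has H2-C2 at 1.11 Å at the reactant end of the path. On the right, the former H2 is bound to C3, with H2-C3 at 1.09 Å at the product end of the path. Now the structure between them, which has lengths of 1.35 Å for H2-C3 and 1.35 Å for H2-C2 at the transition state. It also has a single imaginary frequency of 1348i cm-1.

How far has each bond come? I need my terms straight: the bond orders are of Wiberg's kind, in the IAO basis and the charges are IAO charges, at B3LYP-D3(BJ)/def2-SVP. I read an H2-C3 bond order of 0.42 at the transition state and an H2-C2 bond order of 0.45. H2-C3 stands at 44% of its change in bond order, and H2-C2 stands at 51% of its change in bond order. As for the place between the two ends, the saddle point is central. The path has a single stage.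

What of the two bonds between the heavy atoms? I read a C2-C3 bond order of 1.40 at the transition state and a C3-N9 bond order of 1.34.

Which charges shift as H2 travels? I compare H2 with a charge of 0.13 e at the reactant end of the path and H2 with a charge of 0.18 e at the transition state. For the receiving carbon, I compare C3 with a charge of -0.21 e at the reactant end of the path and C3 with a charge of -0.24 e at the transition state.

Now the energy, and a word on terms: here the level is ωB97M-V/def2-TZVP//B3LYP-D3(BJ)/def2-SVP in the gas phase, energies are told in free energy (harmonic, 1 atm) and a barrier is measured from the reactant at its lowest located minimum, save where something else is named. How high is the climb? The calculation puts it at a barrier of 22.5 kcal/mol in free energy (harmonic, 1 atm) above the reactant at its lowest located minimum at ωB97M-V/def2-TZVP//B3LYP-D3(BJ)/def2-SVP in the gas phase. Where does the step end? It ends with a reaction energy that comes to -28.9 kcal/mol in free energy (harmonic, 1 atm) between the reactant and the product, each at its lowest located minimum at ωB97M-V/def2-TZVP//B3LYP-D3(BJ)/def2-SVP in the gas phase.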